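`O=[C:5]1[CH2:7][CH2:9][C@@H:6]1c1ncco1`

The carbonyl group sits on C5 and an oxazole ring on its neighbour C6 in the step `O=[C:5]1[CH2:7][CH2:9][C@@H:6]1c1ncco1>>O=[C:5]=[CH:6]c1ncco1.[CH2:7]=[CH2:9]`. As drawn, from left to right, this step is a [2+2] cycloreversion of a cyclobutanone to a ketene and an alkene.

What is the reactant? It is a cyclobutanone: a four-membered ring of carbon atoms, one of which is the carbonyl carbon. Its one substituent is an oxazole, a five-membered ring of three carbons, one nitrogen and one oxygen.

What does each atom of the cyclobutanone ring bear? C5 bears the carbonyl oxygen and is bonded to C6 and C7. C6 bears one hydrogen and the oxazole ring, attached through the oxazole carbon that stands between the nitrogen and the oxygen; its two ring bonds go to C5 and C9. C6 is the one stereocentre as drawn. C7 and C9 are methylene groups bonded to each other, C7 next to the carbonyl carbon and C9 next to the carbon with the oxazole ring.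

Which bonds change? Two ring bonds break, C6-C9 and C7-C5, and these two share no atom. The two ring bonds that remain are C6-C5, which rises to a double bond, and C9-C7, which also rises to a double bond. No bond forms between atoms that were apart in the reactant, and no bond of the oxazole ring stands among those that change.

What is new in the products? The single ring molecule has become two molecules. The ketene `O=[C:5]=[CH:6]c1ncco1` has a carbon C5 with double bonds to both oxygen and C6, and C6 is now a stereocentre no longer, bearing its hydrogen and the oxazole ring. The second product is ethene, `C=C`, made of the two methylene groups.

In this class one molecule passes through the saddle point; level, geometries and harmonic frequencies: B3LYP-D3(BJ)/def2-SVP; an ideal gas, 298.15 K, 1 atm; barriers count from the reactant at its lowest located minimum. Added here are the changes in zero-point energy and thermal enthalpy and the entropy term, which is minus the temperature times the change in entropy. The barrier goes from 44.9 kcal/mol in electronic energy to 43.9 kcal/mol in free energy: by -1.0 kcal/mol. 44 reactions of the class are counted: their median correction is -1.9 kcal/mol, and four of five run from -2.7 kcal/mol to -1.4 kcal/mol; here it lies over that range. Taking 1.9 kcal/mol off the electronic barrier of each of these reactions gave the one in free energy to within 0.8 kcal/mol in at least four cases in five: the margin to keep. What the median correction gives here, 43.0 kcal/mol, misses the computed 43.9 kcal/mol by 0.9 kcal/mol: outside the margin.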